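`CC[C:3](CC)=[C:6]=O.[CH:7]#[CH:9]`

I start with the groups. Two ethyl groups sit on C3. C3 is double-bonded to C6, and C6 carries the oxygen. The other molecule is bare: C7 and C9 hold one hydrogen each, with a triple bond between them. I write the step down: `CC[C:3](CC)=[C:6]=O.[CH:7]#[CH:9]>>CC[C:3]1(CC)[C:6](=O)[CH:7]=[CH:9]1`. The step drawn here, read from left to right, is a [2+2] cycloaddition of a ketene with an alkyne to a cyclobutenone. I commit to the bond changes. C3-C9 forms. C6-C7 forms. C3-C6 drops to a single bond. The triple bond between C7 and C9 ends as the ring double bond. The product has a four-membered ring.

How hard should this be? The forecaster reasoned that C6 would be the electrophilic carbon. It reasoned that the ethyl groups on C3 would make the ketene less electrophilic and push the barrier up. The forecaster thought that the bare alkyne would give no help from substituents.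

And how far down should it go? The forecaster judged that swapping the triple bond and the cumulated double bond for new bonds would release a great deal of energy. It thought that the four-membered ring and the quaternary C3 would give some of that back. It reasoned that the ethyl groups would reduce the driving force too.

Now I need an energy, and I fix the convention. Unless something else is named, an energy here is an electronic energy at ωB97M-V/def2-TZVP on geometries from B3LYP-D3(BJ)/def2-SVP in the gas phase, and a barrier is counted from the separated molecules. The calculation arrives at a barrier in electronic energy above the separated molecules at ωB97M-V/def2-TZVP//B3LYP-D3(BJ)/def2-SVP in the gas phase that comes to 32.9 kcal/mol. The blind forecast of 36.0 kcal/mol for the barrier in electronic energy above the separated molecules at ωB97M-V/def2-TZVP//B3LYP-D3(BJ)/def2-SVP in the gas phase was 3.1 kcal/mol too high.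

I keep the same saddle point and change the level. The barrier in electronic energy above the separated molecules in the gas phase, always with the saddle point and the minima on both sides as optimised at B3LYP-D3(BJ)/def2-SVP, comes to 24.6 kcal/mol at B3LYP-D3(BJ)/def2-SVP, 30.9 kcal/mol at ωB97X-D/6-311+G(d,p), 29.3 kcal/mol at ωB97X-D/def2-SVP, 31.8 kcal/mol at ωB97X-D/def2-TZVP and 32.9 kcal/mol at ωB97M-V/def2-TZVP. Now I take each shift in turn. In electronic energy in the gas phase, the change from B3LYP-D3(BJ)/def2-SVP to ωB97X-D/def2-SVP//B3LYP-D3(BJ)/def2-SVP raises the barrier, counted from the separated molecules, by 4.7 kcal/mol. Next, in electronic energy in the gas phase, the change from B3LYP-D3(BJ)/def2-SVP to ωB97X-D/6-311+G(d,p)//B3LYP-D3(BJ)/def2-SVP raises the barrier, counted from the separated molecules, by 6.3 kcal/mol. Then, in electronic energy in the gas phase, the change from B3LYP-D3(BJ)/def2-SVP to ωB97X-D/def2-TZVP//B3LYP-D3(BJ)/def2-SVP raises the barrier, counted from the separated molecules, by 7.2 kcal/mol.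

Solvent comes last, with two media and two models for each. Going from the gas phase to a conductor-like polarizable continuum model of toluene at B3LYP-D3(BJ)/def2-SVP, in electronic energy, moves the barrier, counted from the separated molecules, by 0.9 kcal/mol, which counts as about the same. Next, going from the gas phase to the SMD (solvation model based on density) continuum model of toluene at B3LYP-D3(BJ)/def2-SVP, in electronic energy, lowers the barrier, counted from the separated molecules, by 1.8 kcal/mol. I change the medium now. Going from the gas phase to a conductor-like polarizable continuum model of acetonitrile at B3LYP-D3(BJ)/def2-SVP, in electronic energy, lowers the barrier, counted from the separated molecules, by 1.9 kcal/mol. Finally, going from the gas phase to the SMD (solvation model based on density) continuum model of acetonitrile at B3LYP-D3(BJ)/def2-SVP, in electronic energy, lowers the barrier, counted from the separated molecules, by 2.7 kcal/mol.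

Where does the step lead? The step shows a reaction energy of -40.0 kcal/mol in electronic energy between the minima at the two ends of the path at B3LYP-D3(BJ)/def2-SVP in the gas phase. The path gives a reaction energy of -38.6 kcal/mol in electronic energy between the minima at the two ends of the path at ωB97M-V/def2-TZVP//B3LYP-D3(BJ)/def2-SVP in the gas phase. The two sides show a reaction energy of -43.7 kcal/mol in electronic energy between the separate, relaxed molecules of the two sides at ωB97M-V/def2-TZVP//B3LYP-D3(BJ)/def2-SVP in the gas phase. The blind forecast of -43.0 kcal/mol for the reaction energy in electronic energy between the separate, relaxed molecules of the two sides at ωB97M-V/def2-TZVP//B3LYP-D3(BJ)/def2-SVP in the gas phase was 0.7 kcal/mol too high, which counts as a hit.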